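What could the forecaster see, and what could it not? It had the two structures, the bonds that change, the level and the medium, and it had no number of the calculation. The step as drawn is `COC(=O)[C:3]#[N+:1][S-:6].COC(=O)[C:2]#[C:7]c1ccccc1>>COC(=O)[c:3]1[n:1][s:6][c:7](-c2ccccc2)[c:2]1C(=O)OC`. The step drawn here, read from left to right, is a 1,3-dipolar cycloaddition of a nitrile sulfide to an alkyne. Partner A is `COC(=O)[C:3]#[N+:1][S-:6]`, which bears N1, C3 and S6, and partner B is `COC(=O)[C:2]#[C:7]c1ccccc1`, which bears C2 and C7. In these structures C3 and C2 each carry an ester group, and C7 carries a phenyl ring. Two bonds form, C3-C2 and S6-C7. The product as drawn holds a five-membered ring.

What could be reasoned from that alone? The forecaster reasoned that the closed ring and a weakly bound dipole would make the step strongly downhill. A step of that kind should have an early transition state, with both forming bonds still long. The forecaster reasoned that two small carbons should overlap at a short separation. It expected the large and diffuse sulfur to leave S6-C7 long. The forecaster judged the dipole very reactive and the ester-bearing alkyne a good partner, and it reasoned from there to a figure for the barrier above the complex.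

Each of those claims needs its own test, and the geometry comes first. How long is the carbon-carbon contact at the saddle point? The optimised structure has a C3-C2 distance of 2.29 Å at the transition state. The forecast of 2.25 Å for C3-C2 came out 0.04 Å too short, which counts as a hit. And the contact to sulfur? Here the calculation has an S6-C7 distance of 2.84 Å. The forecast of 2.55 Å for S6-C7 came out 0.29 Å too short. A distance needs its end point for scale, and the path closes on a C3-C2 distance of 1.44 Å at the product end of the path and an S6-C7 distance of 1.74 Å.

Distances still leave open how much bond exists at the saddle point, and a second measure is needed. By bond order is meant the Wiberg bond order in the IAO basis, by charge the IAO charge, at B3LYP-D3(BJ)/def2-SVP. The calculation assigns a bond order of 0.22 for C3-C2 at the transition state and a bond order of 0.19 for S6-C7. The two drawn triple bonds stand at a bond order of 2.19 for C3-N1 and a bond order of 2.45 for C2-C7. How far is that along the way? C3-C2 stands at 18% of its change in bond order, and S6-C7 stands at 16% of its change in bond order. C3-C2 and S6-C7 are about equally far along at the transition state, and the two forming bonds have made 17% of their change in bond order on average at the transition state. As for the look of the saddle point, the blind forecast that the transition state would be early holds: the transition state is early.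

Could anything interrupt the path between its two ends? The path has a single stage. And has charge moved between the partners by the saddle point? Partner A has given up 0.06 e of charge at the transition state, and partner B has taken up 0.06 e of charge at the transition state.

Only now can energies be asked for, and their terms must be stated: energies are given in electronic energy at B3LYP-D3(BJ)/def2-TZVP//B3LYP-D3(BJ)/def2-SVP in the gas phase, unless something else is named, and a barrier is counted from the complex of the two partners. Which pairing of frontier orbitals lies closer? The gap from the HOMO of partner A to the LUMO of partner B at B3LYP-D3(BJ)/def2-SVP, 4.6 eV, and the gap from the HOMO of partner B to the LUMO of partner A at B3LYP-D3(BJ)/def2-SVP, 4.5 eV, are about the same. What separates the two ends of the path? The step has a reaction energy in electronic energy between the minima at the two ends of the path at B3LYP-D3(BJ)/def2-TZVP//B3LYP-D3(BJ)/def2-SVP in the gas phase that comes to -69.4 kcal/mol. What does it cost to distort the partners, and what do they get back from each other? The 11.0 kcal/mol of electronic energy to distort partner A, the 9.8 kcal/mol of electronic energy to distort partner B and the electronic interaction energy of -18.1 kcal/mol between them add up to the barrier of 2.7 kcal/mol in electronic energy above the separated molecules at B3LYP-D3(BJ)/def2-SVP in the gas phase. Which partner pays the greater price? The electronic distortion energy of partner B at B3LYP-D3(BJ)/def2-SVP in the gas phase, 9.8 kcal/mol, is smaller than that of partner A, 11.0 kcal/mol.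

One question remains: how high is the climb that the forecaster put a figure on? The calculation gives a 15.5 kcal/mol barrier in electronic energy above the complex of the two partners at B3LYP-D3(BJ)/def2-TZVP//B3LYP-D3(BJ)/def2-SVP in the gas phase. The blind forecast of 12.0 kcal/mol for the barrier in electronic energy above the complex of the two partners at B3LYP-D3(BJ)/def2-TZVP//B3LYP-D3(BJ)/def2-SVP in the gas phase came out 3.5 kcal/mol too low. This step's reaction energy is better taken from ωB97M-V/def2-TZVP, which on the same geometries gives -82.7 kcal/mol.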